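`O=[C:8]1[CH:3]=[C:1](c2ccco2)[C@@H:4]1Cl`

One bond has to break here, C8-C4, and no new bond forms between atoms that stood apart. The other changes are changes of order: C8-C3 rises to a double bond, C1-C4 rises to a double bond, and C3-C1 drops to a single bond. The whole reaction, with its labels, is `O=[C:8]1[CH:3]=[C:1](c2ccco2)[C@@H:4]1Cl>>O=[C:8]=[CH:3]/[C:1](c1ccco1)=[CH:4]/Cl`.

The reactant, `O=[C:8]1[CH:3]=[C:1](c2ccco2)[C@@H:4]1Cl`, is a ketone built on a ring of four carbons, with one double bond in that ring. Going round the ring from the carbonyl carbon C8, one meets C3, which carries one hydrogen, then C1, which carries a furan ring, then C4, which carries one hydrogen and one chlorine and is joined back to C8. The furan ring is attached through the carbon next to its own oxygen. C4 is the one stereocentre of the reactant. Each of the four ring carbons is a reacting atom, so the carbonyl oxygen, the furan ring and the chlorine all sit directly on reacting atoms.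

The product, `O=[C:8]=[CH:3]/[C:1](=[CH:4]/Cl)c1ccco1`, is an isomer of the reactant: nothing leaves and nothing comes in. The four-membered ring is gone, and the four carbons now form an open chain in the order C8, C3, C1, C4. The oxygen stays on C8, now one end of the chain. C3 keeps its hydrogen and is the next carbon along. The furan ring stays on C1, now a branching point inside the chain, and none of the furan's own bonds is among those that change. The chlorine and the hydrogen stay on C4, now the other end of the chain, and C4 is no longer a stereocentre.

As drawn, this reaction is an electrocyclic ring opening of a cyclobutenone to a vinylketene; a card of that class is counted over 45 such reactions that we have computed ourselves, each with a path that joins its two ends; all of them lie outside the larger kinds of reactant in this class, and have an aryl or hetaryl group as their varied group. A barrier counts from the minimum at the reactant end of the path; all energies are electronic, at ωB97M-V/def2-TZVP//B3LYP-D3(BJ)/def2-SVP in the gas phase. The card's median barrier is 26.0 kcal/mol, and eight of ten of its barriers lie between 21.7 kcal/mol and 32.7 kcal/mol. The card's test on itself: each member is left out in turn and given the median of the others; the mean absolute error is 3.2 kcal/mol, and 42% of the estimates lie within two kcal/mol. For this reaction the estimate, the median of the other members, is 25.9 kcal/mol. Its calculated barrier is 26.2 kcal/mol. Among the card's barriers this one lies inside the span that holds eight of ten. The estimate missed by 0.3 kcal/mol, too low; that is smaller than the card's mean error of 3.2 kcal/mol. At the saddle point, for C8-C4 eight of ten of the card's reactions have 2.09 Å to 2.17 Å, the card estimates 2.13 Å, and the calculation gives 2.13 Å. By how far its bonds have changed, this is a central transition state.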